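For the step `[C-:8]#[O+:9].N#C[C:6](=O)[OH:3]>>N#C[C:6](=O)[C:8](=[O:9])[OH:3]`, in which partner A is `[C-:8]#[O+:9]`, which bears C8 and O9, and partner B is `N#C[C:6](=O)[OH:3]`, which bears O3 and C6, how high is the barrier, how long are the changing bonds at the transition state, and where along the path does that transition state lie?

On seeing the structures, the forecaster thought of one insertion: C8 should slip between C6 and O3, so that all three bonds would change in a single motion. As drawn, C6 carries the cyano group and a carbonyl oxygen, O3 is its hydroxyl oxygen, and C8 and O9 are the carbon and the oxygen of partner A. C6-C8 and C8-O3 form, and C6-O3 breaks.

The forecaster expected the lone pair of C8 to attack C6, while the empty orbital of C8 would receive a lone pair of O3. It reasoned that the cyano group on C6 would help that attack. Against this, the forecaster judged free partner A a poor nucleophile, and it thought that the carbon-oxygen single bond to be broken would be strong. A figure for the barrier was expected to come from these points. Both forming bonds should be partly made at the transition state, and each should be stretched beyond a normal single bond. The forecaster reasoned that the overall energy change would be modest, so the transition state should be central.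

Now to the calculation, starting with the geometry. The path has a single stage, and its saddle point carries a single imaginary frequency of 528i cm-1. The optimised structure has C6-C8 measuring 1.57 Å at the transition state, set beside C6-C8 measuring 1.54 Å at the product end of the path. The blind forecast of 1.95 Å for C6-C8 at the transition state is 0.38 Å longer than the calculated value. The other forming bond appears with C8-O3 measuring 1.85 Å, set beside C8-O3 measuring 1.34 Å at the product end of the path. The blind forecast of 1.85 Å for C8-O3 at the transition state is exactly the calculated value and counts as a hit. The breaking bond stands at C6-O3 measuring 1.68 Å, and it starts from C6-O3 measuring 1.33 Å at the reactant end of the path.

The cost of reaching this geometry comes next. Energies are given in electronic energy at ωB97M-V/def2-TZVP//B3LYP-D3(BJ)/def2-SVP in the gas phase, unless something else is named, and a barrier is counted from the complex of the two partners. One view of the climb comes from pulling the saddle point apart into its two partners. The 0.2 kcal/mol of electronic energy to distort partner A, the 44.6 kcal/mol of electronic energy to distort partner B and the electronic interaction energy of 9.7 kcal/mol between them add up to the barrier of 54.5 kcal/mol in electronic energy above the separated molecules at B3LYP-D3(BJ)/def2-SVP in the gas phase. The barrier that the question asks for comes out as a barrier of 62.3 kcal/mol in electronic energy above the complex of the two partners at ωB97M-V/def2-TZVP//B3LYP-D3(BJ)/def2-SVP in the gas phase. The blind forecast of 48.0 kcal/mol for the barrier in electronic energy above the complex of the two partners at ωB97M-V/def2-TZVP//B3LYP-D3(BJ)/def2-SVP in the gas phase lies 14.3 kcal/mol under the calculated value. The step as a whole carries a reaction energy of 5.2 kcal/mol in electronic energy between the minima at the two ends of the path at ωB97M-V/def2-TZVP//B3LYP-D3(BJ)/def2-SVP in the gas phase.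

That leaves the position of the saddle point on the path, and for this the bonds have to be followed by their electron count. By bond order is meant the Wiberg bond order in the IAO basis, by charge the IAO charge, at B3LYP-D3(BJ)/def2-SVP. The transition state has a C6-C8 bond order of 0.79 at the transition state, a C8-O3 bond order of 0.42 and a C6-O3 bond order of 0.51. The bond inside partner A stands at a C8-O9 bond order of 2.26. Electrons also pass between the molecules: partner A has given up 0.28 e of charge at the transition state, and partner B has taken up 0.28 e of charge at the transition state. Measured along the way from one end to the other, C6-C8 has covered 90% of the way to its product bond order at the transition state, while C8-O3 has covered 38% of the way to its product bond order. For the breaking bond, C6-O3 has covered 54% of the way to its product bond order. The three forming and breaking bonds have made 61% of their change in bond order on average. The motion across the saddle point divides up as well: C8-O3 makes up 46% of the stretching of the three forming and breaking bonds in the imaginary mode, and C6-O3 makes up 41% of the stretching of the three forming and breaking bonds in the imaginary mode. On the place of the saddle point along the path, the blind forecast that the transition state would be central does not hold: the saddle point is late.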